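In `COC[NH2+:3][BH3-:7]`, N3 carries a methoxymethyl group, B7 and two hydrogens, one of them named H3, while B7 carries three hydrogens, one of them named H7. N3 bears a formal positive charge and B7 a formal negative charge. In `C[C:4](C)=[N:1]CC#N`, C4 carries two methyl groups and a double bond to N1, and N1 carries a methylene group that bears a cyano group; neither C4 nor N1 has a hydrogen as drawn. The right-hand side of the step shows `COC[NH:3][BH2:7]` and `C[CH:4](C)[NH:1]CC#N`. The step drawn here, read from left to right, is a transfer of two hydrogens from an amine borane to an imine. H3 passes from N3 to N1: H3-N3 breaks and H3-N1 forms. H7 passes from B7 to C4: B7-H7 breaks and H7-C4 forms. The two hydrogens leave adjacent atoms, N3 and B7, and arrive on adjacent atoms, N1 and C4. C4-N1 drops to a single bond. The boron-bearing product has one hydrogen on N3 and two on B7, and neither atom carries a formal charge. The zero of every barrier is the separated molecules; all barriers rest on electronic energies from B3LYP-D3(BJ)/def2-SVP; nothing was optimised in a solvent model: the gas-phase geometries are kept, and the energy in such a model is computed on them as they are. The barrier of this step is 4.4 kcal/mol in the gas phase, 9.2 kcal/mol in a conductor-like polarizable continuum model of toluene: the change of medium shifts the barrier by +4.8 kcal/mol. In the class as counted, 122 steps, the median shift of the barrier is +5.2 kcal/mol; eight of ten lie between +3.7 kcal/mol and +6.1 kcal/mol; this step belongs to those counted and lies within that span. If a further step of this class is in question, its barrier in the gas phase plus 5.2 kcal/mol stands for the one in the conductor-like model of toluene, in most cases within 1.5 kcal/mol, the span's greatest distance from the median; that margin is on the change of medium alone. With this step's own numbers the rule reads 4.4 kcal/mol plus 5.2 kcal/mol, or 9.6 kcal/mol, and the calculation in the conductor-like model of toluene has 9.2 kcal/mol; the two lie 0.4 kcal/mol apart, inside the margin; with nothing added the gap would be 4.8 kcal/mol.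

How often such an estimate holds was counted on some computed cases of the class; for further cases it may hold less often.

With the geometries unchanged, a better level, ωB97M-V/def2-TZVP, gives this step a gas-phase barrier of 13.3 kcal/mol.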